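`Fc1cc(F)cc([C:4](=[O:2])[CH2:8][B:3]2OCCCO2)c1`

The one position that varies in this series is the group on C4, the carbonyl carbon: 3,5-difluorophenyl, 3-nitrophenyl, 4-chlorophenyl, 3-cyanophenyl, pentafluorophenyl or 2-fluorophenyl. The rest of each molecule is the same, and the 3,5-difluorophenyl case serves as the drawing for all six: `Fc1cc(F)cc([C:4](=[O:2])[CH2:8][B:3]2OCCCO2)c1>>Fc1cc(F)cc([C:4]([O:2][B:3]2OCCCO2)=[CH2:8])c1`. Read across the arrow, boron moves from carbon to oxygen. B3-O2 forms and B3-C8 breaks, while C8-C4 rises to a double bond and C4-O2 drops to a single bond. A six-membered ring of two oxygens, three carbons and one boron is drawn unchanged on both sides of the arrow.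

What differs sits on the aryl ring bound to C4, outside the atoms B3, O2, C4 and C8. The drawings give three groups. The 3,5-difluorophenyl, 3-nitrophenyl and 3-cyanophenyl members carry their substituents meta to the ring carbon bound to C4. The 4-chlorophenyl member has its chlorine para to that carbon. The 2-fluorophenyl and pentafluorophenyl members have fluorine ortho to it, and the pentafluorophenyl ring bears fluorine on all five of its free carbons.

How high is the barrier to this shift, and do the members of one group stay together? Unless something else is named, an energy here is an electronic energy at ωB97M-V/def2-TZVP on geometries from B3LYP-D3(BJ)/def2-SVP in the gas phase and a barrier is counted from the minimum at the reactant end of the path. Among the meta-substituted members, the barrier in electronic energy above the minimum at the reactant end of the path at ωB97M-V/def2-TZVP//B3LYP-D3(BJ)/def2-SVP in the gas phase for the 3,5-difluorophenyl member, 26.0 kcal/mol, and that for the 3-nitrophenyl member, 26.2 kcal/mol, are about the same. The para chlorine and the third meta group form the next pair: the barrier in electronic energy above the minimum at the reactant end of the path at ωB97M-V/def2-TZVP//B3LYP-D3(BJ)/def2-SVP in the gas phase for the 4-chlorophenyl member, 24.8 kcal/mol, is lower than that for the 3-cyanophenyl member, 26.4 kcal/mol. Within the group with ortho fluorine, the barrier in electronic energy above the minimum at the reactant end of the path at ωB97M-V/def2-TZVP//B3LYP-D3(BJ)/def2-SVP in the gas phase for the pentafluorophenyl member, 29.5 kcal/mol, is higher than that for the 2-fluorophenyl member, 25.6 kcal/mol. The calculation arrives at a range of 4.7 kcal/mol between the lowest and the highest value of the barrier in electronic energy above the minimum at the reactant end of the path at ωB97M-V/def2-TZVP//B3LYP-D3(BJ)/def2-SVP in the gas phase in the series.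

Which quantity at the saddle point changes from member to member? The bond orders are of Wiberg's kind, in the IAO basis and the charges are IAO charges, at B3LYP-D3(BJ)/def2-SVP. Where on the path does that point stand? The transition state is central in all six members. What, then, is the distance across the bond that breaks? In rising order of the length of B3-C8 at the transition state: the 3,5-difluorophenyl member, 1.81 Å, and the 3-nitrophenyl member, 1.81 Å, and the 4-chlorophenyl member, 1.82 Å, and the pentafluorophenyl member, 1.82 Å, about the same; the 2-fluorophenyl member, 1.87 Å, and the 3-cyanophenyl member, 1.88 Å, about the same. How far has B3-C8 come in bond order? In rising order of the share of its change in bond order that B3-C8 has made at the transition state: the 3,5-difluorophenyl member, 36%, and the 3-nitrophenyl member, 36%, and the 4-chlorophenyl member, 36%, and the pentafluorophenyl member, 36%, about the same; the 2-fluorophenyl member, 45%, and the 3-cyanophenyl member, 45%, about the same. And how far has the new bond come? B3-O2 has made 61% of its change in bond order at the transition state of the 4-chlorophenyl member, and B3-O2 has made 60% of its change in bond order at the transition state of the pentafluorophenyl member. Setting the two bonds side by side within single members, B3-O2 is further along than B3-C8 at the transition state of the 4-chlorophenyl member, and at the transition state of the pentafluorophenyl member, B3-C8 is less advanced than B3-O2. What charge does the oxygen that receives the boron carry at the saddle point? In rising order of the charge on O2 at the transition state: the 2-fluorophenyl member, -0.39 e, and the 3-cyanophenyl member, -0.38 e, about the same; the 3-nitrophenyl member, -0.35 e, and the 4-chlorophenyl member, -0.35 e, and the 3,5-difluorophenyl member, -0.34 e, and the pentafluorophenyl member, -0.33 e, about the same.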